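One group differs between the two structures: `CC[C@@H]1[C@@H](C)[C@H]2N=C[C@@H]1N=N2` has an ethyl group on a ring carbon, and `C[C@H]1[C@H]2N=C[C@H](N=N2)[C@@H]1C=O` has a formyl group on that same ring carbon. The methyl group on the neighbouring ring carbon stays, and so does the rest of the bicyclic skeleton.

Labelled, the ethyl member's step is `CC[C@@H]1[C@@H](C)[C@@H:3]2[N:5]=[N:1][C@H:2]1[CH:4]=[N:9]2>>CC[C@@H]1[C@@H](C)[CH:3]=[N:9][CH:4]=[CH:2]1.[N:1]#[N:5]` and the formyl member's step is `C[C@@H]1[C@@H](C=O)[C@@H:2]2[CH:4]=[N:9][C@H:3]1[N:5]=[N:1]2>>C[C@@H]1[C@@H](C=O)[CH:2]=[CH:4][N:9]=[CH:3]1.[N:1]#[N:5]`. The labels mark the same atoms in both. Read off the drawing: N1 sits on C2, N5 sits on C3, and N1 and N5 are double-bonded in one bridge. C4 and N9 are double-bonded in the other bridge, with C4 on C2 and N9 on C3. C2-N1 breaks and N5-C3 breaks, and N1 and N5 leave as a nitrogen molecule, with N1-N5 rising to a triple bond. In what stays behind, C2-C4 rises to a double bond, C3-N9 rises to a double bond, and N9-C4 drops to a single bond.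

Where is the change relative to all this? The carbon carrying the group gains no bond and loses none. It is bonded directly to C2, an atom that loses a bond. C3 is reached from it through the methyl-bearing ring carbon.

Open questions: what does swapping the group do to the barrier? Does anything shift at C2-N1, beside the group? And at N5-C3, on the other side?

Convention for all the energies below: unless the sentence names something else, read every energy as electronic energy at ωB97M-V/def2-TZVP on geometries from B3LYP-D3(BJ)/def2-SVP in the gas phase and every barrier as measured from the reactant at its lowest located minimum. On the barrier itself, going from the formyl member to the ethyl member raises the barrier in electronic energy above the reactant at its lowest located minimum at ωB97M-V/def2-TZVP//B3LYP-D3(BJ)/def2-SVP in the gas phase by 1.1 kcal/mol, from 10.7 kcal/mol to 11.8 kcal/mol.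

Now the two transition states. Vocabulary for them: by bond order is meant the Wiberg bond order in the IAO basis, by charge the IAO charge, at B3LYP-D3(BJ)/def2-SVP. The bond to ask about is C2-N1, at the atom next to the changed group. Then N5-C3, at the other bridgehead. How far has each come, and what charge sits on the four atoms involved? The two members are about the same in the share of its change in bond order that C2-N1 has made, the share of its change in bond order that N5-C3 has made, the charge on C2, the charge on N1, the charge on N5 and the charge on C3, all at the transition state. Inside the ethyl member, how do the two breaking bonds stand against each other? There, C2-N1 and N5-C3 are about equally far along at the transition state of the ethyl member. And where on the path do these saddle points sit? Here the transition state is early in both members.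

Where does each step end? The ethyl member gives `CC[C@H]1C=CN=C[C@@H]1C` and the formyl member gives `C[C@H]1C=NC=C[C@@H]1C=O`, each beside a nitrogen molecule. The reaction energy in electronic energy between the separate, relaxed molecules of the two sides at ωB97M-V/def2-TZVP//B3LYP-D3(BJ)/def2-SVP in the gas phase for the ethyl member, -32.4 kcal/mol, is higher than that for the formyl member, -34.4 kcal/mol.

Back to the two barriers, now at the level of the geometries. The barrier in electronic energy above the reactant at its lowest located minimum at B3LYP-D3(BJ)/def2-SVP in the gas phase for the formyl member, 7.4 kcal/mol, and that for the ethyl member, 8.3 kcal/mol, are about the same.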